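Both paths start from the same two molecules, `O=[C:9]=[C:4](F)F` and `C1CC1[C:3]#[CH:2]`. In the fluorinated molecule, C9 is doubly bonded to oxygen and to C4, and C4 carries two fluorines. In the other, C3 and C2 are joined by a triple bond; C3 carries the cyclopropyl ring and C2 carries a hydrogen. Both paths also end in the same kind of product. Two new carbon-carbon bonds form, each product holds a four-membered ring, and that ring contains the carbonyl group, the carbon with the two fluorines and a carbon-carbon double bond. On either path C4-C9 drops to a single bond, and the triple bond of the other molecule becomes a double bond. The cyclopropyl ring and the two fluorines stay where they are drawn.

The fork lies in the pairing of the atoms. C9 can bond to C3 or to C2, and C4 then takes the remaining alkyne carbon. The substituted carbon to carbonyl carbon path is drawn as `O=[C:9]=[C:4](F)F.C1CC1[C:3]#[CH:2]>>O=[C:9]1[C:4](F)(F)[CH:2]=[C:3]1C1CC1`. Here C9-C3 forms and C4-C2 forms, giving `O=[C:9]1[C:3](C2CC2)=[CH:2][C:4]1(F)F`, with the cyclopropyl ring on the ring carbon bonded to C9. The unsubstituted carbon to carbonyl carbon path is drawn as `O=[C:9]=[C:4](F)F.C1CC1[C:3]#[CH:2]>>O=[C:9]1[C:4](F)(F)[C:3](C2CC2)=[CH:2]1`. Here C9-C2 forms and C4-C3 forms, giving `O=[C:9]1[CH:2]=[C:3](C2CC2)[C:4]1(F)F`, with the cyclopropyl ring on the ring carbon bonded to C4. The two products have the same atoms and differ in the place of the cyclopropyl ring. Three questions stand open. How far has each new bond come at each transition state? How high is each barrier? What separates the two transition states?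

Start with the geometry. For the structures that come next, the bond orders are of Wiberg's kind, in the IAO basis and the charges are IAO charges, at B3LYP-D3(BJ)/def2-SVP. On the path that joins C9 to C3, how far apart are the atoms of each new bond? The optimised structure has C4-C2 at 2.69 Å and C9-C3 at 1.87 Å at the transition state of the substituted carbon to carbonyl carbon path. On the path that joins C9 to C2, the same question applies. The calculation finds C4-C3 at 2.90 Å and C9-C2 at 1.99 Å at the transition state of the unsubstituted carbon to carbonyl carbon path. And where do these saddle points stand along their paths? The transition state is early in both paths.

With both structures in hand, the heights come next. Unless the sentence names something else, read every energy as electronic energy at ωB97M-V/def2-TZVP on geometries from B3LYP-D3(BJ)/def2-SVP in the gas phase and every barrier as measured from the separated molecules. How high does each barrier stand? From the unsubstituted carbon to carbonyl carbon path to the substituted carbon to carbonyl carbon path the barrier in electronic energy above the separated molecules at ωB97M-V/def2-TZVP//B3LYP-D3(BJ)/def2-SVP in the gas phase goes up by 4.2 kcal/mol, from 4.3 kcal/mol to 8.5 kcal/mol. With those two barriers side by side, the unsubstituted carbon to carbonyl carbon path is favoured over the substituted carbon to carbonyl carbon path, of the paths computed.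

What separates the two transition states? The new bonds come up again here. Each path makes one bond to C9 and one bond to C4. Which has come further on each path, the bond to C9 or the bond to C4? At the transition state of the substituted carbon to carbonyl carbon path, C9-C3 is further along than C4-C2. At the transition state of the unsubstituted carbon to carbonyl carbon path, C9-C2 is further along than C4-C3.

Then the charges. What do the two alkyne carbons carry at each saddle point? On the path joining C9 to C3, the structure carries a charge of 0.03 e on C3 at the transition state of the substituted carbon to carbonyl carbon path beside a charge of -0.14 e on C2. On the path joining C9 to C2, it carries a charge of -0.19 e on C2 at the transition state of the unsubstituted carbon to carbonyl carbon path beside a charge of 0.08 e on C3. And what of the two carbons from the fluorinated molecule? For these, the two paths are about the same in the charge on C4 and the charge on C9, all at the transition state.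

What about the finished products of the two paths? The reaction energy in electronic energy between the separate, relaxed molecules of the two sides at ωB97M-V/def2-TZVP//B3LYP-D3(BJ)/def2-SVP in the gas phase on the unsubstituted carbon to carbonyl carbon path, -74.9 kcal/mol, and that on the substituted carbon to carbonyl carbon path, -74.0 kcal/mol, are about the same.

One further comparison of the two barriers remains. The barrier in electronic energy above the separated molecules at B3LYP-D3(BJ)/def2-SVP in the gas phase on the substituted carbon to carbonyl carbon path, 4.1 kcal/mol, is higher than that on the unsubstituted carbon to carbonyl carbon path, -0.3 kcal/mol.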